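Which moves first in this step: the loss of the carbon-oxygen bond or the making of the carbon-sulfur bond?

The step as drawn: `C[S@:3](=O)[O:6][CH2:1][C:2](c1ncco1)=[CH2:8]>>C[S@@:3](=O)([CH2:8][C:2](c1ncco1)=[CH2:1])=[O:6]`. As drawn, from left to right, this step is a [2,3] rearrangement of an allyl sulfinate to an allyl sulfone.

Reading the left side: S3 carries a methyl group, a doubly bonded oxygen and O6, and O6 links it to the methylene carbon C1. C1 sits on C2, and C2 bears the oxazole ring and the terminal methylene carbon C8. On the right, S3 is bonded to C8 and O6 is a second doubly bonded oxygen on sulfur. So C8-S3 forms and C1-O6 breaks. C8-C2 drops to a single bond, C2-C1 rises to a double bond, and O6-S3 gains double-bond character.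

Open questions: how stretched is the breaking bond at the saddle point, how far apart are the atoms of the new bond, and where between the two ends does that point lie?

For yardsticks, take a C1-O6 distance of 1.43 Å at the reactant end of the path and a C8-S3 distance of 1.83 Å at the product end of the path. The optimised saddle point has C8-S3 at 2.46 Å and C1-O6 at 1.98 Å at the transition state. The reacting atoms form a ring of five atoms there.

By bond order is meant the Wiberg bond order in the IAO basis, by charge the IAO charge, at B3LYP-D3(BJ)/def2-SVP. How far has each bond come? C8-S3 stands at 36% of its change in bond order at the transition state, and C1-O6 stands at 56% of its change in bond order. Placing the saddle point on the path: on average the two forming and breaking bonds stand at 46% of their change in bond order, and this is a central transition state. As for the opening question, along the path C1-O6 changes before C8-S3, and along the path the bonds change in one stage.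

What motion carries the molecule across? The saddle point has a single imaginary frequency of 369i cm-1, and C1-O6 makes up 85% of the stretching of the two forming and breaking bonds in the imaginary mode.

Where does the charge go as O6 lets go of C1? The calculation places -0.57 e on O6 at the reactant end of the path and -0.73 e on O6 at the transition state. Sulfur carries 1.23 e on S3 at the reactant end of the path and 1.46 e on S3 at the transition state.

Now the energy: how high is the pass, and where does the path end? What follows is electronic energy at ωB97M-V/def2-TZVP on geometries from B3LYP-D3(BJ)/def2-SVP in the gas phase wherever nothing else is named, with each barrier counted from the minimum at the reactant end of the path. The climb comes out as a barrier of 33.7 kcal/mol in electronic energy above the minimum at the reactant end of the path at ωB97M-V/def2-TZVP//B3LYP-D3(BJ)/def2-SVP in the gas phase. Next comes a reaction energy in electronic energy between the minima at the two ends of the path at ωB97M-V/def2-TZVP//B3LYP-D3(BJ)/def2-SVP in the gas phase that comes to -14.1 kcal/mol.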